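I begin with what the forecaster could see. It had the two structures, the list of bonds that change, the level and the medium. It had no number from the calculation. I take the same view for a moment.

The reactant is `N[C:3](O)([CH:2]=O)[CH:9]1C[CH2:8]1`. C3 carries an amino group, a hydroxy group, the formyl carbon C2 and the ring carbon C9. C9 and C8 sit in a three-membered ring. The product is `N/[C:3](O)=[CH:9]\C[CH2:8][CH:2]=O`, an open chain. I set the two pictures side by side. C8-C9 breaks, and the small ring is gone. C3-C2 breaks. C8-C2 forms, and the formyl group now sits on C8. C3-C9 rises to a double bond. The reacting atoms C2, C3, C9 and C8 make a ring of four atoms at the saddle point.

Now the forecast. The forecaster pictured a bridged arrangement in which the formyl carbon would be partly bonded to both of its carbon partners. It reasoned that a shift of this kind across a saturated framework should get no help from orbital overlap, and that the gap to bridge would be wide. The forecaster argued that the amino and hydroxy groups should support the carbon that gives up the formyl group. It thought that opening the small ring would add driving force. It reasoned that the carbonyl could take up electron density while its carbon is weakly bound. The forecaster weighed these aids against the awkward geometry, and from that balance it guessed its barrier. It expected the product to lie much below the reactant, so the transition state should not be late. The forecaster reasoned that the donors would allow a well stretched breaking bond beside a new bond only partly formed. It expected the breaking bond to be the shorter of the two. The forecaster judged the transition state to be central.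

Now the saddle point itself. I ask for the three distances, and the calculation gives C8-C9 at 1.98 Å and C3-C2 at 1.67 Å and C8-C2 at 1.93 Å at the transition state. Around the formyl carbon: C8-C2 at the transition state, 1.93 Å, is longer than C3-C2, 1.67 Å.

Next, how far each bond has changed. A word on the quantities I use: the charges are IAO charges and the bond orders are of Wiberg's kind, in the IAO basis, at B3LYP-D3(BJ)/def2-SVP on the data set's geometries. On the ring bond: C8-C9 stands at 69% of its change in bond order at the transition state. Around the formyl carbon again: C3-C2 stands at 27% of its change in bond order, and C8-C2 stands at 55% of its change in bond order. Comparing those, C8-C2 is further along than C3-C2 at the transition state. Averaged, the three forming and breaking bonds have made 50% of their change in bond order on average at the transition state. For the fourth changing bond, the calculation gives a C3-C9 bond order of 1.09.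

Now I need energies, with their convention: barriers are counted from the reactant as the data set optimised it on its own; unless something else is named they are given in electronic energy, in the gas phase, at B3LYP-D3/TZVP. Bond orders and charges are ours, at B3LYP-D3(BJ)/def2-SVP on the geometries of the RGD1 data set; the energies are that set's own, at B3LYP-D3/TZVP; the set assigned the saddle point to this reaction with a trained classifier, and it reports no path followed from it at a DFT level. The data set lists this step in the opposite direction: the side told here as the reactant is the one that it lists as the product, and the barrier told here is counted from the data set's own energies of the saddle point and of that side.

How high is the saddle point? The calculation gives a barrier in electronic energy at B3LYP-D3/TZVP in the gas phase (above the reactant as the data set optimised it on its own) that comes to 60.3 kcal/mol. Between the two sides it gives a reaction energy of -14.3 kcal/mol in electronic energy at B3LYP-D3/TZVP in the gas phase (between the molecules of the two sides, each as the data set optimised it on its own). For the way back it gives a 74.6 kcal/mol reverse barrier in electronic energy at B3LYP-D3/TZVP in the gas phase (above the product as the data set optimised it on its own).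

I go through the items one by one. On the barrier: the blind forecast of 40.0 kcal/mol for the barrier in electronic energy at B3LYP-D3/TZVP in the gas phase (above the reactant as the data set optimised it on its own) was 20.3 kcal/mol too low. On the bond that breaks at C2: the blind forecast of 2.15 Å for C3-C2 at the transition state was 0.48 Å too long. On the bond that forms at C2: the forecast of 2.30 Å for C8-C2 was 0.37 Å too long. On the position of the transition state: the blind forecast that the transition state would be central holds: the transition state is central.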